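What the forecaster could see was the reaction as drawn, `C[CH:2]([NH2:8])[NH:7][NH:6]O>>C[CH-:2]/[NH+:7]=[N:6]\O.[NH3:8]`, together with the bonds that change; what it could not see was any number of the calculation. The drawn structures allow a plain reading. In the reactant `C[CH:2]([NH2:8])[NH:7][NH:6]O`, the carbon C2 carries a methyl group, the amino nitrogen N8 and the nitrogen N7. N7 is bonded to N6, and N6 bears a hydroxyl group and the hydrogen H6. On the product side stand two molecules, `C[CH-:2]/[NH+:7]=[N:6]\O` and `[NH3:8]`. Between the two pictures C2-N8 breaks, N6-H6 breaks and N8-H6 forms, so that N8 appears in the product with H6 as ammonia. The other product is drawn with a formal negative charge on C2 and a formal positive charge on N7. The reacting atoms N8, H6, N6, N7 and C2 form a ring of five atoms at the transition state.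

From these structures the forecaster reasoned toward four quantities. It reasoned that a ring of five atoms would force the hydrogen transfer into a bent arrangement, and that this should push the barrier up. The forecaster judged the product to be very unfavourable, because it mistook C2 for a carbanion with only a methyl group beside it and no stabilisation of its negative charge, when in fact that charge is stabilised by the adjacent positive N7 and delocalised onto N6. In the forecaster's view the hydroxyl group on N6 would offer no great relief to the charge-separated product. The forecaster argued that N8 should be a poor leaving group from carbon, and that the help from H6 would be limited. It concluded that the transition state should be late. C2-N8 was expected to be strongly stretched there, and N8-H6 was expected to be close to a normal bond. The barrier was expected to lie somewhat above the energy cost of the reaction itself, because of the bent hydrogen transfer.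

The energies are electronic energies at B3LYP-D3/TZVP in the gas phase, each side as the set optimised it, each molecule on its own: the energies and the saddle point come from the RGD1 data set, which assigned the saddle point to this reaction with a trained classifier and reports no path followed from it at a DFT level. Ours are the bond orders (Wiberg, IAO basis) and the IAO charges, at B3LYP-D3(BJ)/def2-SVP on the set's geometries.

The geometry of the saddle point comes first, beginning with the new bond to hydrogen. The optimised structure has N8-H6 measuring 1.11 Å at the transition state. On that distance, the forecast of 1.22 Å for N8-H6 is 0.11 Å longer than the calculated value and counts as a hit. The bond from carbon to the departing nitrogen is next, and the calculation finds C2-N8 measuring 1.94 Å. The forecast of 2.10 Å for C2-N8 is 0.16 Å longer than the calculated value. The third of the forming and breaking bonds appears as N6-H6 measuring 1.66 Å.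

Bond orders describe the same picture in another currency. They show N8-H6 with a bond order of 0.68 and N6-H6 with a bond order of 0.24, beside C2-N8 with a bond order of 0.47. The bond C2-N7, drawn single on both sides, is found as C2-N7 with a bond order of 1.36. As shares of the change between reactant and product: N8-H6 has made 72% of its change in bond order, and C2-N8 has made 53% of its change in bond order. For the remaining bond, N6-H6 has made 73% of its change in bond order. N8-H6 is further along than C2-N8 at the transition state. On average the three forming and breaking bonds stand at 66% of their change in bond order at the transition state, with a synchronicity of 0.90 at the transition state. As to where the saddle point stands between the two sides, the blind forecast that the transition state would be late holds: this is a late transition state.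

The energies remain. The step comes with a 24.4 kcal/mol reaction energy. For the back reaction the data set implies a 26.3 kcal/mol reverse barrier above the separate products. In the forward direction the saddle point stands as a 50.7 kcal/mol barrier above the reactant. Regarding this height, the blind forecast of 49.0 kcal/mol for the barrier lies 1.7 kcal/mol under the calculated value and counts as a hit.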